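`C1CO[B:2]([CH2:7][C:5]#[CH:6])O1.c1coc(C[CH:8]=[O:4])c1`

Six atoms make up the ring at the saddle point of this step, and going round it they run B2, O4, C8, C6, C5, C7 and back to B2: `C1CO[B:2]([CH2:7][C:5]#[CH:6])O1.c1coc(C[CH:8]=[O:4])c1>>c1coc(C[C@@H:8]([CH:6]=[C:5]=[CH2:7])[O:4][B:2]2OCCO2)c1`. Reading the left side: in the boron compound, B2 holds the methylene carbon C7, C7 is bonded to C5, and C5 is triple-bonded to the terminal carbon C6. In the aldehyde, C8 is the carbonyl carbon and O4 its oxygen. On the right side, C6 is bonded to C8, O4 is bonded to B2, and C7 no longer carries boron. Two bonds form, C6-C8 and B2-O4, and C7-B2 breaks. O4-C8 drops to a single bond, and C5-C7 rises to a double bond. C6-C5, triple on the left, is drawn double on the right, leaving C6, C5 and C7 as a chain joined by two double bonds.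

The step drawn here, read from left to right, is a propargylboration of an aldehyde, in which the far end of the triple bond takes the carbonyl carbon over a ring of six.

Note for later: the saddle point and the minima on both sides were optimised at B3LYP-D3(BJ)/def2-SVP, in gas phase, and every other level here is a single point on those structures. Three things to pin down. How high is the saddle point? Where does the count start? What do the other levels give on the same structures?

Unless something else is named, barriers are counted from the separated molecules and given in electronic energy, in the gas phase, at B3LYP-D3(BJ)/def2-SVP. The climb from the two starting molecules comes out as a barrier of 0.5 kcal/mol at B3LYP-D3(BJ)/def2-SVP in the gas phase, in electronic energy, above the separated molecules. For the step as a whole, the calculation has a reaction energy of -49.9 kcal/mol at B3LYP-D3(BJ)/def2-SVP in the gas phase, in electronic energy, between the separate, relaxed molecules of the two sides.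

Now the other starting point, where the two molecules already sit in one complex. Here the saddle point stands at a barrier of 12.3 kcal/mol at B3LYP-D3(BJ)/def2-SVP in the gas phase, in electronic energy, above the complex of the two partners. Counted from the complex of the two partners the barrier in electronic energy at B3LYP-D3(BJ)/def2-SVP in the gas phase is 11.8 kcal/mol higher than counted from the separated molecules. The depth of the complex is no sharp number here: in a double-zeta basis close partners borrow each other's basis functions, and that lowers both the complex and the transition state by a few kcal/mol against the separated molecules.

On to the single points, one basis set and then one functional. What do the same structures give when only the basis set changes?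

On those structures the climb is a barrier of 5.6 kcal/mol at B3LYP-D3(BJ)/def2-TZVP//B3LYP-D3(BJ)/def2-SVP in the gas phase, in electronic energy, above the separated molecules. For the two sides of the step, this single point has a reaction energy of -44.5 kcal/mol at B3LYP-D3(BJ)/def2-TZVP//B3LYP-D3(BJ)/def2-SVP in the gas phase, in electronic energy, between the separate, relaxed molecules of the two sides. With B3LYP-D3(BJ)/def2-SVP as the reference, B3LYP-D3(BJ)/def2-TZVP//B3LYP-D3(BJ)/def2-SVP gives a barrier, counted from the separated molecules, that is 5.1 kcal/mol higher, in electronic energy in the gas phase.

The last single point changes functional and basis set at once, and on the same structures the climb is a barrier of 8.1 kcal/mol at ωB97X-D/6-311+G(d,p)//B3LYP-D3(BJ)/def2-SVP in the gas phase, in electronic energy, above the separated molecules. The two sides of the step stand at a reaction energy of -44.2 kcal/mol at ωB97X-D/6-311+G(d,p)//B3LYP-D3(BJ)/def2-SVP in the gas phase, in electronic energy, between the separate, relaxed molecules of the two sides. With B3LYP-D3(BJ)/def2-SVP as the reference, ωB97X-D/6-311+G(d,p)//B3LYP-D3(BJ)/def2-SVP gives a barrier, counted from the separated molecules, that is 7.6 kcal/mol higher, in electronic energy in the gas phase.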